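Start with the groups on the reacting atoms in `FC(F)(F)[C:7]#[N+:9][O-:2].C[C@H](Br)[CH:8]=[O:3]>>C[C@H](Br)[C@H:8]1[O:2][N:9]=[C:7](C(F)(F)F)[O:3]1`. As drawn, from left to right, this step is a 1,3-dipolar cycloaddition of a nitrile oxide to a carbonyl group.

The nitrile oxide offers three reacting atoms in a chain: C7, N9 and O2. C7 carries the trifluoromethyl group and is joined to N9 by a triple bond. N9 carries a formal positive charge and O2 a formal negative charge, and the molecule as a whole is neutral. The other molecule is an aldehyde with three carbons. Its carbonyl carbon, C8, bears one hydrogen, a double bond to O3, and a neighbouring carbon. That neighbouring carbon carries a bromine, a methyl group and a hydrogen, and it is a stereocentre, drawn with a defined configuration. The bromine therefore sits next to a reacting atom and is not one itself.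

Two bonds form. C7-O3 forms, joining the carbon of the nitrile oxide to the carbonyl oxygen. O2-C8 forms, joining the oxygen of the nitrile oxide to the carbonyl carbon. C7-N9 drops to a double bond, and O3-C8 drops to a single bond. O2-N9 is drawn as a single bond on both sides of the arrow. The bonds to hydrogen, bromine and fluorine are drawn unchanged, and the bromine-bearing carbon stays joined to C8. At the saddle point the reacting atoms form a ring of five atoms.

New in the product is a ring that holds both oxygens, and the formal charges are gone. C7 now bears the trifluoromethyl group, O3 and a double bond to N9. C8 bears its hydrogen, the bromine-bearing carbon and both ring oxygens, and it is drawn as a second stereocentre.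

Both barriers count from the separated molecules, at B3LYP-D3(BJ)/def2-SVP, with geometries and harmonic frequencies of that level, as ideal gases at 298.15 K and 1 atm each; in this class two molecules meet at the saddle point. Added here are the changes in zero-point energy and thermal enthalpy and the entropy term, which is minus the temperature times the change in entropy. This reaction's barrier: 10.4 kcal/mol in electronic energy, 24.8 kcal/mol in free energy; the correction is +14.4 kcal/mol. By itself the entropy term is +14.1 kcal/mol: two molecules that moved freely are one unit at the saddle point, and that motion is now vibration. 47 reactions of the class are counted: their median correction is +13.7 kcal/mol, and four of five run from +12.7 kcal/mol to +14.8 kcal/mol; here it lies inside that range. A margin of 1.1 kcal/mol around the electronic barrier plus 13.7 kcal/mol took in at least four in five of these reactions: keep it for a further reaction. Here: 24.1 kcal/mol by the sum, 24.8 kcal/mol by the calculation: 0.7 kcal/mol apart, inside the margin.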